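The forecaster saw the two drawn structures, the list of bonds that change, and the method to be used; it saw no energy, no geometry and no bond order. The reactant is `CC(CC(N)=O)NO` and the product is `CC(CC(N)O)N=O`, and the labelled reaction reads `CC(C[C:4](N)=[O:2])[NH:6][OH:3]>>CC(C[CH:4](N)[OH:2])[N:6]=[O:3]`. The drawing alone fixes the bookkeeping. The nitrogen N6 carries H6 and is bonded to O3, which carries H3. Two carbon atoms further along the chain stands C4, doubly bonded to O2 and bearing an amino group. In the step C4-H6 forms and O2-H3 forms, while N6-H6 breaks and O3-H3 breaks. N6-O3 rises to a double bond, and C4-O2 drops to a single bond.

From these structures the forecaster reasoned that H6 would travel to carbon in a hydride-like manner and that H3 would travel to oxygen as a proton. It thought that the amino group on the carbonyl carbon should make the new bond from carbon to hydrogen costly. The forecaster pictured both transfers locked into one bicyclic arrangement, and it judged that geometry to be awkward. The forecaster assumed that the product would lie well above the reactant in energy. It concluded that the barrier should be high and that the transition state should be late. The forecaster argued that the passage of the proton between the two oxygen atoms would be the easy part of the event. H3 was therefore expected to stand closer to O2 than to O3 at the saddle point.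

The located saddle point is a ring of six reacting atoms, and the calculation gives it a single imaginary frequency of 1126i cm-1. Its geometry shows C4-H6 at 1.34 Å and O2-H3 at 1.03 Å and N6-H6 at 1.30 Å and O3-H3 at 1.55 Å at the transition state. For reference, the calculation places O3-H3 at 0.98 Å at the reactant end of the path, and it places O2-H3 at 0.97 Å at the product end of the path. On the electronic side, bond orders are Wiberg bond orders in the IAO basis and charges are IAO charges, at B3LYP-D3(BJ)/def2-SVP. By that measure O2-H3 has covered 77% of the way to its product bond order at the transition state, and O3-H3 has covered 77% of the way to its product bond order. For the hydrogen that moves to carbon, C4-H6 has covered 48% of the way to its product bond order, and N6-H6 has covered 50% of the way to its product bond order. As for the course of the event, the path has a single stage, and along the path O2-H3 and O3-H3 change together. The motion at the saddle point itself is divided among the four bonds as follows: of the stretching of the four forming and breaking bonds in the imaginary mode, C4-H6 makes up 46%, and of the stretching of the four forming and breaking bonds in the imaginary mode, N6-H6 makes up 46%.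

The energies need a convention: what follows is electronic energy at ωB97M-V/def2-TZVP on geometries from B3LYP-D3(BJ)/def2-SVP in the gas phase wherever nothing else is named, with each barrier counted from the minimum at the reactant end of the path. The calculation gives a 63.5 kcal/mol barrier in electronic energy above the minimum at the reactant end of the path at ωB97M-V/def2-TZVP//B3LYP-D3(BJ)/def2-SVP in the gas phase. For the balance of the step it gives a reaction energy of 34.8 kcal/mol in electronic energy between the minima at the two ends of the path at ωB97M-V/def2-TZVP//B3LYP-D3(BJ)/def2-SVP in the gas phase.

The verdicts can now be taken item by item. On the height of the barrier, the blind forecast of 45.0 kcal/mol for the barrier in electronic energy above the minimum at the reactant end of the path at ωB97M-V/def2-TZVP//B3LYP-D3(BJ)/def2-SVP in the gas phase came out 18.5 kcal/mol too low. On the position of the saddle point along the path, the blind forecast that the transition state would be late holds: this is a late transition state. On the new bond from oxygen to hydrogen, the blind forecast of 1.12 Å for O2-H3 at the transition state came out 0.09 Å too long, which counts as a hit. On the bond that H3 leaves, the forecast of 1.35 Å for O3-H3 came out 0.20 Å too short.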